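Start with what sits on the reacting atoms in `C=[C:4]([C:7]#N)[C:6]1(C)C[NH:2]1>>C=[C:4]=[C:6](C)C[NH:2][C:7]#N`. C4 carries the cyano group, whose carbon is C7, and a methylene end. Next to it stands C6, which bears a methyl group. C6 closes a three-membered ring with a methylene carbon and N2, and N2 still has its hydrogen. On the right of the arrow the ring is gone and the cyano group sits on N2. The carbons there run methylene, C4, C6, with two double bonds in a row. So N2-C7 forms, C4-C7 and C6-N2 break, and C6-C4 rises to a double bond.

From the structures alone, the forecaster reasoned that stretching C6-N2 would be cheap because the ring is small and C6 is heavily substituted. Positive character at C6 should spread onto the vinyl group through C4. The nitrogen would then be the nucleophile needed to attack the nitrile carbon C7. The forecaster argued that C4-C7 should not go first because that would expel cyanide from a vinyl carbon and leave a poor vinyl cation. The forecaster expected C6-N2 to change before C4-C7, with the nitrogen swinging toward C7 on the way. Ring opening running ahead of the cyano transfer should give a path in two stages through a single saddle point. The transition state should be central. The forecaster reasoned that the barrier would be set by the cost of carrying the cyano group through a four-centre arrangement, weighed against the gain from opening the ring and forming the new double bond.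

Now to the calculation. What follows is electronic energy at B3LYP-D3(BJ)/def2-SVP in the gas phase wherever nothing else is named, with each barrier counted from the minimum at the reactant end of the path. The charges are IAO charges and the bond orders are of Wiberg's kind, in the IAO basis.

Where does the transition state lie? The transition state lies at 38% of the stretch of the path in which the bonds change. Follow N2-C7, C4-C7 and C6-N2 at this saddle point: 38% into the stretch of the path in which the bonds change, the electronic energy at B3LYP-D3(BJ)/def2-SVP in the gas phase stands at 65.2 kcal/mol above the minimum at the reactant end of the path; N2-C7 is 1.57 Å long (bond order 0.73), C4-C7 is 1.54 Å long (0.89), C6-N2 is 1.87 Å long (0.51). On its position, the blind forecast that the transition state would be central holds: the three forming and breaking bonds have made 42% of their change in bond order at the transition state, on average: by that measure (under 40% early, over 60% late) it is central; where it lies on the way, in per cent of the stretch, is another measure.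

How high is the climb? The calculation puts it at a barrier in electronic energy above the minimum at the reactant end of the path at ωB97M-V/def2-TZVP//B3LYP-D3(BJ)/def2-SVP in the gas phase that comes to 71.8 kcal/mol. Beside it stands a barrier in electronic energy above the minimum at the reactant end of the path at B3LYP-D3(BJ)/def2-SVP in the gas phase that comes to 65.2 kcal/mol. The blind forecast of 42.0 kcal/mol for the barrier in electronic energy above the minimum at the reactant end of the path at B3LYP-D3(BJ)/def2-SVP in the gas phase lies 23.2 kcal/mol under the calculated value.

Do the bonds change together or one after the other? The blind forecast that C6-N2 would change before C4-C7 along the path holds: along the path C4-C7 lags behind C6-N2. Along the path C4-C7 lags behind N2-C7. Bond by bond, N2-C7 reaches half of its change at 33% of the stretch of the path in which the bonds change; C6-N2 reaches half of its change at 39% of that stretch; C4-C7 reaches half of its change at 76% of that stretch. As for the shape of the path, the blind forecast that the path would run in two stages holds: the path runs in two stages through a single transition state, with no minimum between them.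

Now look again at C4-C7 and C6-N2: 99% into the stretch of the path in which the bonds change, the electronic energy at B3LYP-D3(BJ)/def2-SVP in the gas phase stands at 29.7 kcal/mol above the minimum at the reactant end of the path; N2-C7 is 1.36 Å long (bond order 1.16), C4-C7 is 2.21 Å long (0.13), C6-N2 is 2.29 Å long (0.02). At 99% of that stretch the path is not yet at its end: the energy there lies 25.4 kcal/mol above the minimum at the product end of the path. The calculation gives a reaction energy of 4.3 kcal/mol in electronic energy between the minima at the two ends of the path at B3LYP-D3(BJ)/def2-SVP in the gas phase.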